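`N#C[C:2]1=[C:11](C#N)[C@@:10]2(c3ccco3)[CH:8]=[CH:5][C@@H:9]1[CH2:1][CH2:6]2`

Which bonds have to be broken and which made, C10-C6 and C9-C1 among them, in `N#C[C:2]1=[C:11](C#N)[C@@:10]2(c3ccco3)[CH:8]=[CH:5][C@@H:9]1[CH2:1][CH2:6]2>>N#C[c:2]1[c:11](C#N)[c:10](-c2ccco2)[cH:8][cH:5][cH:9]1.[CH2:1]=[CH2:6]`?

The step drawn here, read from left to right, is a retro-Diels-Alder loss of an alkene from a bicyclooctadiene to an arene.

What is the reactant? In `N#C[C:2]1=[C:11](C#N)[C@@:10]2(c3ccco3)[CH:8]=[CH:5][C@@H:9]1[CH2:1][CH2:6]2` the bridgeheads C9 and C10 are joined by three bridges of two carbons each. One bridge is C2 and C11, joined by a drawn double bond, with a cyano group on each of the two atoms. The second is C5 and C8, also joined by a drawn double bond, with one hydrogen on each. The third is C1 and C6, two methylene carbons joined by a single bond. C9 bears one hydrogen. C10 bears a furan ring, attached through the ring carbon next to the oxygen. Both bridgeheads are drawn as stereocentres.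

Which bonds are lost? C10-C6 and C9-C1 break: these are the two single bonds that tie the methylene bridge to the bridgeheads. No bond forms between atoms that are apart in the reactant.

What becomes of the bonds that remain? C1-C6 rises to a double bond, and the two methylene ends leave as ethene, `C=C`. C10-C11, C10-C8, C2-C9 and C9-C5 each gain double-bond character. C11-C2 and C5-C8, double as drawn in the reactant, give up that drawn form.

What is new in the larger product, `N#C[c:2]1[cH:9][cH:5][cH:8][c:10](-c2ccco2)[c:11]1C#N`? C2, C11, C10, C8, C5 and C9 now make up a benzene ring, and the two bridgeheads are ring carbons with no stereocentre left. The furan ring is now a substituent on that benzene ring at C10, and the two cyano groups stand on the neighbouring atoms C11 and C2.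

The geometries come from B3LYP-D3(BJ)/def2-SVP; the barriers, electronic energies in the gas phase, count from the reactant at its lowest located minimum. At B3LYP-D3(BJ)/def2-SVP this step's barrier is 25.9 kcal/mol, at B3LYP-D3(BJ)/def2-TZVP 23.9 kcal/mol: a move by -2.0 kcal/mol. That move has a median of -2.5 kcal/mol in its class (78 steps computed alike) and runs from -2.8 kcal/mol to -2.1 kcal/mol in eight of ten: this step lies over the upper end of that span. In eight of ten or more of these steps the class's median, added to the barrier at B3LYP-D3(BJ)/def2-SVP, gave the barrier at B3LYP-D3(BJ)/def2-TZVP to within 0.4 kcal/mol: on a next step of the class computed alike allow for that much. For this step the sum is 23.4 kcal/mol and the barrier at B3LYP-D3(BJ)/def2-TZVP 23.9 kcal/mol: 0.5 kcal/mol apart, outside the allowance. With the geometries unchanged, a better level, ωB97M-V/def2-TZVP, gives this step a barrier of 34.0 kcal/mol.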